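Look at the board, everyone, and start with what sits on and next to the reacting atoms: `C[Si](C)(C)O[C@H:4]1[CH2:9][N:8](C)[C:5]1=O>>C[N:8]=[C:5]=O.C[Si](C)(C)O[CH:4]=[CH2:9]`. The step drawn here, read from left to right, is a [2+2] cycloreversion of a beta-lactam to an alkene and an isocyanate.

What do you have on the left? One molecule, with a four-membered ring made of C4, C9, N8 and C5. C5 is the carbonyl carbon of the lactam. N8 is the lactam nitrogen, and it carries a methyl group. C9 is a methylene carbon. C4 carries a trimethylsilyloxy group and one hydrogen, and it is the one stereocentre in the drawing.

What do you have on the right? Two molecules. One is methyl isocyanate, which holds N8, C5, the carbonyl oxygen and the methyl group. The other is a silyl vinyl ether, whose alkene carbons are C4 and C9.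

Which bonds are gone? C4-C5 breaks, and C9-N8 breaks. These two bonds share no atom, so the ring opens into two fragments. Which bonds are new? No new pair of atoms is joined, because C4 and C9 are neighbours on both sides, and so are N8 and C5. C4-C9 rises to a double bond, and N8-C5 rises to a double bond. C5 ends up with two double bonds, one to N8 and one to its oxygen. C9 is now the terminal methylene end of the alkene. The stereocentre at C4 is gone on the right.

Each reaction energy is the difference between the separate, relaxed molecules of the two sides: what the product side has, less what the reactant side has; throughout this class one molecule becomes two; the geometries, the harmonic frequencies and the energies all come from one level, B3LYP-D3(BJ)/def2-SVP in the gas phase; 298.15 K, every species an ideal gas at 1 atm. The electronic reaction energy of this step, 16.5 kcal/mol, becomes -2.5 kcal/mol in free energy: the correction amounts to -19.0 kcal/mol. -16.2 kcal/mol is the entropy term by itself: splitting one molecule into two trades vibration for translation and rotation; the rest of the correction, -2.8 kcal/mol, is zero-point energy and thermal enthalpy. Taking every class together, over 8,144 computed steps in which one molecule becomes two, none larger than 24 non-hydrogen atoms, the median of the corrections is -15.1 kcal/mol and four in five fall between -17.1 kcal/mol and -13.3 kcal/mol; for a similar step of a class not counted here: take 15.1 kcal/mol off its electronic reaction energy; margin 2.0 kcal/mol. The margin is too narrow for some kinds of splitting, though, which take off about 18 kcal/mol. -16.8 kcal/mol is the median correction of 46 counted steps of this one class; four in five of them lie from -17.9 kcal/mol to -16.2 kcal/mol; this step lies under that range. On a further step of the class the estimate of the reaction energy in free energy is its electronic reaction energy less 16.8 kcal/mol, give or take 1.1 kcal/mol, as far as that range reaches from the median; a margin here is on the correction alone, not on the reaction energy's own accuracy. For this step the count of molecules alone leads to 1.4 kcal/mol, the calculation to -2.5 kcal/mol: a gap of 3.9 kcal/mol, outside the count's margin of 2.0 kcal/mol. With the class known, 16.5 kcal/mol less 16.8 kcal/mol comes to -0.3 kcal/mol, which leaves 2.2 kcal/mol to the computed -2.5 kcal/mol, outside the class's margin of 1.1 kcal/mol; the nearer estimate is the class's.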